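Let us start with what is drawn in `C[S@:3](=[O:5])[CH2:6][CH2:8]CCl`. S3 carries a methyl group, the oxygen O5 and the methylene C6. C6 is joined to C8, and C8 bears H8 and a chloromethyl group. On the product side we have `C[S:3][OH:5]` and `ClC[CH:8]=[CH2:6]`. In this one step H8-O5 forms, H8-C8 breaks, C6-S3 breaks, and C8-C6 rises to a double bond.

What would one say with the structures alone? The forecaster pictured a cyclic, concerted elimination, and it reasoned that the barrier should lie where thermal eliminations of this type lie. The chlorine was thought to matter only through a weak inductive pull on H8, which might trim the barrier slightly. For the reaction energy the forecaster reasoned that two sigma bonds are traded for a pi bond and an oxygen-hydrogen bond. It thought that the loss of the sulfur-oxygen double bond should leave the electronic balance mildly unfavourable.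

Now we need a convention: barriers are counted from the reactant at its lowest located minimum; unless something else is named they are given in electronic energy, in the gas phase, at ωB97M-V/def2-TZVP//B3LYP-D3(BJ)/def2-SVP. For our saddle point the calculation gives a barrier of 35.8 kcal/mol in electronic energy above the reactant at its lowest located minimum at ωB97M-V/def2-TZVP//B3LYP-D3(BJ)/def2-SVP in the gas phase. On that height: the blind forecast of 31.0 kcal/mol for the barrier in electronic energy above the reactant at its lowest located minimum at ωB97M-V/def2-TZVP//B3LYP-D3(BJ)/def2-SVP in the gas phase was 4.8 kcal/mol too low. The two sides of the step are separated by a reaction energy in electronic energy between the separate, relaxed molecules of the two sides at ωB97M-V/def2-TZVP//B3LYP-D3(BJ)/def2-SVP in the gas phase that comes to 20.1 kcal/mol. The blind forecast of 6.0 kcal/mol for the reaction energy in electronic energy between the separate, relaxed molecules of the two sides at ωB97M-V/def2-TZVP//B3LYP-D3(BJ)/def2-SVP in the gas phase was 14.1 kcal/mol too low.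

Next we walk through the kinds of energy. Zero-point energy is the vibrational energy that a molecule keeps even in its lowest vibrational state. Adding it, going from electronic energy to electronic energy with zero-point energy at B3LYP-D3(BJ)/def2-SVP in the gas phase lowers the barrier, counted from the reactant at its lowest located minimum, by 4.2 kcal/mol. One rung on, we have a barrier of 31.7 kcal/mol in enthalpy above the reactant at its lowest located minimum at ωB97M-V/def2-TZVP//B3LYP-D3(BJ)/def2-SVP in the gas phase. Then comes a barrier of 31.7 kcal/mol in free energy (harmonic, 1 atm) above the reactant at its lowest located minimum at ωB97M-V/def2-TZVP//B3LYP-D3(BJ)/def2-SVP in the gas phase. With the low modes treated separately and the standard state changed, we write down a barrier of 31.5 kcal/mol in free energy (low modes after Grimme, 1 M) above the reactant at its lowest located minimum at ωB97M-V/def2-TZVP//B3LYP-D3(BJ)/def2-SVP in the gas phase.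

Finally we keep the geometries and change the level: with the saddle point and the minima on both sides kept as optimised at B3LYP-D3(BJ)/def2-SVP, the barrier in electronic energy above the reactant at its lowest located minimum in the gas phase comes to 24.4 kcal/mol at B3LYP-D3(BJ)/def2-SVP, 30.6 kcal/mol at M06-2X/6-31G(d), 26.1 kcal/mol at PBE0-D3(BJ)/def2-SVP, 28.7 kcal/mol at ωB97X-D/def2-SVP and 35.8 kcal/mol at ωB97M-V/def2-TZVP. Against the geometry's own level, going from B3LYP-D3(BJ)/def2-SVP to PBE0-D3(BJ)/def2-SVP//B3LYP-D3(BJ)/def2-SVP, in electronic energy in the gas phase, raises the barrier, counted from the reactant at its lowest located minimum, by 1.7 kcal/mol. Likewise, going from B3LYP-D3(BJ)/def2-SVP to ωB97X-D/def2-SVP//B3LYP-D3(BJ)/def2-SVP, in electronic energy in the gas phase, raises the barrier, counted from the reactant at its lowest located minimum, by 4.3 kcal/mol. And for the remaining functional, going from B3LYP-D3(BJ)/def2-SVP to M06-2X/6-31G(d)//B3LYP-D3(BJ)/def2-SVP, in electronic energy in the gas phase, raises the barrier, counted from the reactant at its lowest located minimum, by 6.2 kcal/mol.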